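Which bonds change when the alkene and the peracid below react, and what barrier does the calculation give for this step?

The alkene `CO/[CH:4]=[CH:2]/C` carries a methoxy group on C4 and a methyl group on C2, and each of these two carbons also bears one hydrogen; as drawn, the methoxy and methyl groups stand trans across the C2-C4 double bond. The peracid `FC(F)(F)[C:9](=[O:5])[O:1][OH:6]` carries a trifluoromethyl group on C9, and C9 also holds the carbonyl oxygen O5 and the oxygen O1. O1 is joined to O6 by the peroxide bond, and O6 bears the hydrogen H6. Written as one reaction, the step is `CO/[CH:4]=[CH:2]/C.FC(F)(F)[C:9](=[O:5])[O:1][OH:6]>>CO[C@H:4]1[C@H:2](C)[O:6]1.FC(F)(F)[C:9]([OH:5])=[O:1]`. The step drawn here, read from left to right, is an epoxidation of an alkene by a peracid (the Prilezhaev reaction).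

Three bonds form in this step and two break, and three further bonds change their order. O6 is the oxygen handed over to the alkene: the new bonds C2-O6 and C4-O6 join it to both alkene carbons, O6-O1 breaks, and C2-C4 drops to a single bond. O6 also gives up its hydrogen: O6-H6 breaks and H6-O5 forms, so H6 ends up on the carbonyl oxygen of the peracid. On the same carbon, C9-O5 drops to a single bond and O1-C9 rises to a double bond.

New on the alkene side is a three-membered ring of two carbons and one oxygen, `CO[C@@H:4]1[O:6][C@H:2]1C`, with the methoxy group on C4 and the methyl group on C2. The peracid has become trifluoroacetic acid, `O=C(O)C(F)(F)F`.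

Gas phase, electronic energies, barriers from the complex of the two partners; the geometries come from B3LYP-D3(BJ)/def2-SVP. The two molecules first bind to a complex that lies 8.4 kcal/mol below them at B3LYP-D3(BJ)/def2-SVP; from the separated molecules the saddle point stands at 1.2 kcal/mol: the barriers here count from the complex, where the climb starts. Keep basis-set superposition in mind: with a double-zeta basis, partners that sit close use each other's basis functions, so the complex and the saddle point both come out a few kcal/mol too low relative to the separated molecules. This step's barrier reads 9.6 kcal/mol at B3LYP-D3(BJ)/def2-SVP and 18.1 kcal/mol at ωB97M-V/def2-TZVP, a move by +8.5 kcal/mol. The 176 steps of its class computed alike show +9.1 kcal/mol in the median for that change, eight of ten between +8.0 kcal/mol and +10.3 kcal/mol: this step lies inside that span. A next step of this class computed alike: its barrier at B3LYP-D3(BJ)/def2-SVP plus the class's median, give or take 1.2 kcal/mol, is what to expect at ωB97M-V/def2-TZVP: it held in eight of ten or more of these steps. On this step itself 9.6 kcal/mol with the median added gives 18.7 kcal/mol, 0.6 kcal/mol from the 18.1 kcal/mol at ωB97M-V/def2-TZVP: within that allowance; with nothing added the two barriers lie 8.5 kcal/mol apart; this step is one of the 176 steps counted.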